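`C[CH:8]=[C:1]=O.N#Cc1cccc([CH:4]=[O:7])c1>>C[C@@H:8]1[C:1](=O)[O:7][C@H:4]1c1cccc(C#N)c1`

`O=[C:1]=[CH:8]F.N#Cc1cccc([CH:4]=[O:7])c1>>N#Cc1cccc([C@@H:4]2[C@@H:8](F)[C:1](=O)[O:7]2)c1`

Taken from left to right as drawn, the one reaction is a [2+2] cycloaddition of a ketene with a carbonyl compound to a beta-lactone and so is the other.

The methyl member and the fluoro member have the same aldehyde on the left-hand side: a benzene ring carrying the aldehyde group, with its carbon C4 and its oxygen O7, and, meta to that group, a cyano group. The second molecule on the left-hand side of each member is a ketene, in which C1 carries the terminal oxygen and is double-bonded to C8. The right-hand side of each member is one molecule. This molecule contains a four-membered ring of three carbons and one oxygen, and one of the ring carbons bears a carbonyl oxygen outside the ring. The ring runs through C8, C1, O7 and C4. The right-hand side has two bonds that the left-hand side lacks: C8-C4 and C1-O7. C8-C1 drops to a single bond, and C4-O7 drops to a single bond. The one group that differs stands on C8: a methyl group in the methyl member, a fluorine atom in the fluoro member. C8 is itself an atom whose bonds change. On the left-hand side the group is on the terminal ketene carbon; on the right-hand side it is on the ring carbon C8, which is bonded to both C1 and C4.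

The same structures, optimised at B3LYP-D3(BJ)/def2-SVP, are used for both kinds of energy, and the harmonic frequencies come from that level; a reaction energy is, for both members, the difference between the separate, relaxed molecules of the two sides, left-hand side subtracted from right-hand side; a difference of 1.0 kcal/mol or less is too close to call; above that, the lower reaction energy is the more negative or less positive one; the four reaction energies are computed at B3LYP-D3(BJ)/def2-SVP for the gas phase; in the free energies the temperature is 298.15 K and each molecule is an ideal gas at 1 atm; a product that is one molecule has less free motion than the two reactants had, and only the free energy counts that loss of entropy. The reaction energies in electronic energy are -30.3 kcal/mol (the methyl member) and -39.6 kcal/mol (the fluoro member); the difference comes to 9.3 kcal/mol, and the lower value belongs to the fluoro member. In free energy the methyl member shows a reaction energy of -13.2 kcal/mol, the fluoro member one of -22.8 kcal/mol; the difference comes to 9.6 kcal/mol, and the lower value belongs to the fluoro member. Run the fluoro member's reaction forwards and the methyl member's backwards, on paper: the energy of that exchange is the fluoro member's reaction energy less the methyl member's. The shifts from electronic energy to free energy are +17.1 kcal/mol (the methyl member) and +16.8 kcal/mol (the fluoro member); that takes the difference from -9.3 kcal/mol to -9.6 kcal/mol: a change of 0.3 kcal/mol. The count for this class covers 461 pairs built from 357 reactions: by size, reaction energies shift by 18.1 kcal/mol in the median and differences change by 0.3 kcal/mol; eight in ten differences change by no more than 0.7 kcal/mol; ranking is possible in electronic energy for 393 pairs: in free energy the ranking comes out the same in 378, opposite in none, too close to call in 15; this pair was itself counted. If the pair is a new one of this class, carry the difference in electronic energy over unchanged; eight times out of ten the difference in free energy lies within 0.7 kcal/mol of that; the lower member stays the lower in 378 of 393 pairs that can be ranked; for a single reaction energy the median shift is 18.1 kcal/mol, two times the difference's 0.3 kcal/mol or more; the counts compare one setting with the other and give no verdict on the harmonic treatment. Carried over unchanged, this pair's difference would be off by 0.3 kcal/mol, within the 0.7 kcal/mol allowed; the ranking is the same both times: the fluoro member lies lower in electronic energy and in free energy.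

How often such an estimate holds was counted on some computed cases of the class; for further cases it may hold less often.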